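`c1coc([C:3]2=[CH:1][CH2:4]O[CH2:6]2)c1`

Which bonds have to be made and broken among the named atoms H4, H6, C4 and C6? You can read that off the reaction as drawn: `c1coc([C:3]2=[CH:1][CH2:4]O[CH2:6]2)c1>>c1coc(-[c:3]2[cH:1][cH:4]o[cH:6]2)c1.[H][H]`. The step drawn here, read from left to right, is a loss of dihydrogen from a five-membered ring (a 1,4-elimination across the ring).

Take the reactant, `c1coc([C:3]2=[CH:1][CH2:4]O[CH2:6]2)c1`. What is it? It is a dihydrofuran, a five-membered ring of four carbons and one oxygen, and a furan ring is attached to it by a single bond at C3. Now walk around the five-membered ring. C3 carries the double bond to C1, and C1 bears one hydrogen. C1 is joined to C4, C4 to the ring oxygen, the oxygen to C6, and C6 to C3. Which atoms carry the hydrogens that matter here? C4 and C6 are the two saturated carbons of the ring. Each is bonded to the ring oxygen and each bears two hydrogens: H4 is one of the pair on C4, and H6 is one of the pair on C6. The other hydrogen on each of these carbons stays where it is.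

What happens to the bonds? C4-H4 breaks and H6-C6 breaks, and H6-H4 forms as the new bond, which gives `[H][H]`. Within the ring, C6-C3 rises to a double bond, C1-C4 rises to a double bond, and C3-C1 drops to a single bond. And the organic product? It is `c1coc(-[c:3]2[cH:1][cH:4]o[cH:6]2)c1`, with a second furan ring where the dihydrofuran stood, and C4 and C6 now bear one hydrogen each. The attached furan ring takes part in none of these changes.

Geometries from B3LYP-D3(BJ)/def2-SVP; on them electronic energies in the gas phase, barriers from the reactant at its lowest located minimum. From B3LYP-D3(BJ)/def2-SVP to B3LYP-D3(BJ)/def2-TZVP this step's barrier goes from 52.2 kcal/mol to 54.0 kcal/mol: by +1.8 kcal/mol. The class's own record, 149 steps computed alike: a median move of +0.9 kcal/mol, eight of ten from +0.3 kcal/mol to +1.7 kcal/mol: this step lies over the upper end of that span. Add the class's median to a barrier at B3LYP-D3(BJ)/def2-SVP: in eight of ten or more of these steps the sum lay within 0.8 kcal/mol of the barrier at B3LYP-D3(BJ)/def2-TZVP; on a next step of the class allow for as much. For this step the sum did not come within the allowance: 53.1 kcal/mol, 0.9 kcal/mol from its barrier at B3LYP-D3(BJ)/def2-TZVP.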